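Which bonds have to be made and broken when `N#C[C:5]#[N+:4][O-:2].CO/[CH:7]=[CH:3]\C>>CO[C@@H:7]1[C:5](C#N)=[N:4][O:2][C@@H:3]1C` is read from left to right?

Two bonds have to be made, C5-C7 and O2-C3, and no pair of atoms joined on the left comes apart on the right. The step drawn here, read from left to right, is a 1,3-dipolar cycloaddition of a nitrile oxide to an alkene.

Let us take the molecules one at a time. The nitrile oxide links C5, N4 and O2 in that order, with a triple bond C5-N4, a formal plus charge on N4 and a formal minus charge on O2. C5 carries a cyano group as its one substituent. The alkene is a methyl enol ether. C7 and C3 share its double bond; C7 carries a methoxy group and one hydrogen, C3 a methyl group and one hydrogen, and the methoxy and methyl groups are drawn on the same side of that double bond. On the right stands one neutral molecule, an isoxazoline, whose five-membered ring runs from C5 through N4, O2, C3 and C7 back to C5. In this ring, C5-N4 is drawn as a double bond, C7-C3 drops to a single bond, and N4 and O2 carry no formal charge. C7 and C3 are stereocentres in the product.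

The comparison is of electronic energies in the gas phase; both levels are run on one set of geometries, from B3LYP-D3(BJ)/def2-SVP; by reaction energy is meant the difference between the separate, relaxed molecules of the two sides. At B3LYP-D3(BJ)/def2-SVP this step's reaction energy is -41.5 kcal/mol; at B3LYP-D3(BJ)/def2-TZVP it is -38.5 kcal/mol, a shift of +3.0 kcal/mol. Within the class, over 1,539 counted steps, the shift has a median of +4.4 kcal/mol, eight of ten from +3.3 kcal/mol to +5.6 kcal/mol; among those counted, this step lies under that span. For a further step of this class, the class's rule gives its reaction energy at B3LYP-D3(BJ)/def2-TZVP as the one at B3LYP-D3(BJ)/def2-SVP plus 4.4 kcal/mol, usually to within 1.2 kcal/mol, that span's farthest reach from its median; such a margin covers the move from one level to the other and says nothing of the error left at the second. Applied to this step, the rule turns -41.5 kcal/mol into -37.1 kcal/mol (plus 4.4 kcal/mol); at B3LYP-D3(BJ)/def2-TZVP the calculation gives -38.5 kcal/mol; 1.4 kcal/mol apart, outside the margin.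

How often such an estimate holds was counted on some computed cases of the class; for further cases it may hold less often.

B3LYP-D3(BJ)/def2-TZVP puts this step's reaction energy too high: on the same geometries ωB97M-V/def2-TZVP gives -51.7 kcal/mol.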